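Notes to self on what "the barrier" means for one saddle point. Start from the drawing: `F[c:8]1[cH:1][cH:10][cH:7][c:5]([O:6][CH2:13][CH:12]=[CH2:9])[cH:11]1`. The ring carbon C5 carries the ether oxygen O6, and O6 carries the allyl chain C13, C12, C9. C11 sits between C5 and C8, and C8 bears the fluorine. The product is the dienone `F[C:8]1=[CH:1][CH:10]=[CH:7][C:5](=[O:6])[C@@H:11]1[CH2:9][CH:12]=[CH2:13]`. C11-C9 forms and O6-C13 breaks. C5-O6 rises to a double bond, and C13-C12 rises to a double bond. C12-C9 drops to a single bond. The reacting atoms make a ring of six atoms at the transition state, in the chair shape.

The forecaster reasoned that the cost should come from stretching the carbon-oxygen bond, from bending C11 toward a pyramid and from disrupting the ring's sextet. The forecaster thought that the effects of the fluorine would roughly cancel, so it expected a barrier close to that of the ether without fluorine. For the reaction energy, the forecaster argued that the new carbonyl group would nearly pay for the lost ring stabilisation, and it expected a slightly endothermic step.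

The convention comes next: barriers are counted from the reactant at its lowest located minimum; unless something else is named they are given in electronic energy, in the gas phase, at ωB97M-V/def2-TZVP//B3LYP-D3(BJ)/def2-SVP. The calculation gives a barrier of 39.4 kcal/mol in electronic energy above the reactant at its lowest located minimum at ωB97M-V/def2-TZVP//B3LYP-D3(BJ)/def2-SVP in the gas phase. On the height of the climb: the blind forecast of 32.0 kcal/mol for the barrier in electronic energy above the reactant at its lowest located minimum at ωB97M-V/def2-TZVP//B3LYP-D3(BJ)/def2-SVP in the gas phase came out 7.4 kcal/mol too low. For the two ends of the step the calculation gives a reaction energy of 7.8 kcal/mol in electronic energy between the separate, relaxed molecules of the two sides at ωB97M-V/def2-TZVP//B3LYP-D3(BJ)/def2-SVP in the gas phase. On that quantity: the blind forecast of 3.0 kcal/mol for the reaction energy in electronic energy between the separate, relaxed molecules of the two sides at ωB97M-V/def2-TZVP//B3LYP-D3(BJ)/def2-SVP in the gas phase came out 4.8 kcal/mol too low.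

Now the same saddle point in the other kinds of energy. By the calculation, going from electronic energy to electronic energy with zero-point energy lowers the barrier by 1.3 kcal/mol. The enthalpy of activation is the difference in enthalpy between transition state and reactant, meaning electronic energy plus zero-point energy plus the thermal terms at the chosen temperature. Here the calculation says that going from electronic energy to enthalpy lowers the barrier by 1.7 kcal/mol. With the harmonic treatment, going from electronic energy to free energy (harmonic, 1 atm) moves the barrier by 0.2 kcal/mol, which counts as about the same. The calculation then gives, with the low modes handled the other way, a barrier of 38.7 kcal/mol in free energy (low modes after Grimme, 1 atm) above the reactant at its lowest located minimum at ωB97M-V/def2-TZVP//B3LYP-D3(BJ)/def2-SVP in the gas phase. With the other standard state the calculation gives a barrier of 38.7 kcal/mol in free energy (low modes after Grimme, 1 M) above the reactant at its lowest located minimum at ωB97M-V/def2-TZVP//B3LYP-D3(BJ)/def2-SVP in the gas phase.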